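First, the step as drawn: `O=CC[N:4]1CCCC1.CC(=O)[CH2:6][Br:5]>>CC(=O)[CH2:6][N+:4]1(CC=O)CCCC1.[Br-:5]`. N4 sits in a five-membered ring and carries one further substituent, a methylene that ends in an aldehyde group. C6 is a methylene with a ketone carbonyl on one side and Br5 on the other. The new bond is N4-C6, and C6-Br5 breaks. On the right, N4 bears a formal positive charge and bromide stands alone as an anion.

As drawn, from left to right, this step is a Menshutkin reaction (an amine with an alkyl halide).

From the structures alone, one would expect the ketone next to C6 to ease the substitution. The forecaster reasoned that bromide should leave easily and that C6 should be open to attack. It thought that the five-membered ring would keep the lone pair on N4 exposed. It also judged that the aldehyde on the side chain would damp the nitrogen only slightly. A barrier below that of an unactivated alkyl bromide with a tertiary amine was the expected outcome. For the energy of the whole step, the forecaster reasoned that neutral molecules turning into separated ions should make the continuum decisive. It expected the step to release energy once the ions were surrounded, and it expected that release to stay limited because the aldehyde would draw electron density from the cation.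

Now the calculation. What follows is electronic energy at ωB97M-V/def2-TZVP on geometries from B3LYP-D3(BJ)/ma-def2-SVP (with p functions on hydrogen) in a conductor-like polarizable continuum model of acetonitrile wherever nothing else is named, with each barrier counted from the separated molecules; the geometries were optimised in that medium too. The saddle point comes with a barrier in electronic energy above the separated molecules at ωB97M-V/def2-TZVP//B3LYP-D3(BJ)/ma-def2-SVP (with p functions on hydrogen) in a conductor-like polarizable continuum model of acetonitrile that comes to 9.4 kcal/mol. For the height of this climb, the blind forecast of 14.0 kcal/mol for the barrier in electronic energy above the separated molecules at ωB97M-V/def2-TZVP//B3LYP-D3(BJ)/ma-def2-SVP (with p functions on hydrogen) in a conductor-like polarizable continuum model of acetonitrile was 4.6 kcal/mol too high.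

That is only the bare electronic number, and the other kinds of energy come next. First on the ladder stands a barrier in electronic energy with zero-point energy above the separated molecules at ωB97M-V/def2-TZVP//B3LYP-D3(BJ)/ma-def2-SVP (with p functions on hydrogen) in a conductor-like polarizable continuum model of acetonitrile that comes to 11.2 kcal/mol. The enthalpy of activation is the heat content of the saddle point minus that of the separated molecules, with vibrational and thermal terms counted on top of the electronic energy. Here the step has a barrier in enthalpy above the separated molecules at ωB97M-V/def2-TZVP//B3LYP-D3(BJ)/ma-def2-SVP (with p functions on hydrogen) in a conductor-like polarizable continuum model of acetonitrile that comes to 11.0 kcal/mol. The next rung brings a barrier in free energy (harmonic, 1 atm) above the separated molecules at ωB97M-V/def2-TZVP//B3LYP-D3(BJ)/ma-def2-SVP (with p functions on hydrogen) in a conductor-like polarizable continuum model of acetonitrile that comes to 24.7 kcal/mol. Changing how the low modes count yields a barrier in free energy (low modes after Grimme, 1 atm) above the separated molecules at ωB97M-V/def2-TZVP//B3LYP-D3(BJ)/ma-def2-SVP (with p functions on hydrogen) in a conductor-like polarizable continuum model of acetonitrile that comes to 25.0 kcal/mol. Switching the standard state yields a barrier in free energy (harmonic, 1 M) above the separated molecules at ωB97M-V/def2-TZVP//B3LYP-D3(BJ)/ma-def2-SVP (with p functions on hydrogen) in a conductor-like polarizable continuum model of acetonitrile that comes to 22.8 kcal/mol. With both switches the step has a barrier in free energy (low modes after Grimme, 1 M) above the separated molecules at ωB97M-V/def2-TZVP//B3LYP-D3(BJ)/ma-def2-SVP (with p functions on hydrogen) in a conductor-like polarizable continuum model of acetonitrile that comes to 23.1 kcal/mol.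

Next the method, back on the bare electronic energy. On the geometries optimised at B3LYP-D3(BJ)/ma-def2-SVP (with p functions on hydrogen), the saddle point's and those of the minima on both sides, the barrier in electronic energy above the separated molecules in a conductor-like polarizable continuum model of acetonitrile comes to 3.0 kcal/mol at B3LYP-D3(BJ)/ma-def2-SVP (with p functions on hydrogen), 4.3 kcal/mol at B3LYP-D3(BJ)/def2-TZVP, 7.5 kcal/mol at PBE0-D3(BJ)/def2-TZVP, 10.4 kcal/mol at ωB97X-D/def2-TZVP and 9.4 kcal/mol at ωB97M-V/def2-TZVP.

Where the step leads is the last question. The path ends with a reaction energy of -22.0 kcal/mol in electronic energy between the minima at the two ends of the path at ωB97M-V/def2-TZVP//B3LYP-D3(BJ)/ma-def2-SVP (with p functions on hydrogen) in a conductor-like polarizable continuum model of acetonitrile. The same path also shows a reaction energy of -23.3 kcal/mol in electronic energy between the minima at the two ends of the path at B3LYP-D3(BJ)/ma-def2-SVP (with p functions on hydrogen) in a conductor-like polarizable continuum model of acetonitrile. The separated species have a reaction energy of -20.6 kcal/mol in electronic energy between the separate, relaxed molecules of the two sides at ωB97M-V/def2-TZVP//B3LYP-D3(BJ)/ma-def2-SVP (with p functions on hydrogen) in a conductor-like polarizable continuum model of acetonitrile. The blind forecast of -8.0 kcal/mol for the reaction energy in electronic energy between the separate, relaxed molecules of the two sides at ωB97M-V/def2-TZVP//B3LYP-D3(BJ)/ma-def2-SVP (with p functions on hydrogen) in a conductor-like polarizable continuum model of acetonitrile was 12.6 kcal/mol too high.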